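In `O=[S:6]1CCC1.C[C:7](=[O:1])[O:3][OH:2]>>O=[S:6]1(=[O:2])CCC1.C[C:7]([OH:1])=[O:3]`, S6-O2 and H2-O1 form, while O2-H2 and O2-O3 break. O2 passes from the peroxy unit to sulfur, and H2 moves onto O1. In the same step O3-C7 rises to a double bond and C7-O1 drops to a single bond. The ring of `O=S1CCC1` has four atoms and stands unbroken in `O=S1(=O)CCC1`. As drawn, from left to right, this step is an oxidation of a sulfoxide to a sulfone by a peracid. One saddle point connects the two sides of this drawing. How high is it, and which of its several correct numbers is being quoted? What does each kind of energy add to the count? From which starting point is the count made?

Unless something else is named, an energy here is an electronic energy at ωB97M-V/def2-TZVP on geometries from B3LYP-D3(BJ)/def2-SVP in the gas phase, and a barrier is counted from the separated molecules. On that footing the calculation gives an 18.7 kcal/mol barrier in electronic energy above the separated molecules at ωB97M-V/def2-TZVP//B3LYP-D3(BJ)/def2-SVP in the gas phase. This bare electronic value is the foot of a ladder of energies, all belonging to the same saddle point. The first rung is an 18.9 kcal/mol barrier in electronic energy with zero-point energy above the separated molecules at ωB97M-V/def2-TZVP//B3LYP-D3(BJ)/def2-SVP in the gas phase. The second rung is an 18.8 kcal/mol barrier in enthalpy above the separated molecules at ωB97M-V/def2-TZVP//B3LYP-D3(BJ)/def2-SVP in the gas phase. The next rung is the quantity that enters the rate constant of a step. For this step the third rung is a 30.2 kcal/mol barrier in free energy (harmonic, 1 atm) above the separated molecules at ωB97M-V/def2-TZVP//B3LYP-D3(BJ)/def2-SVP in the gas phase. A new treatment of the low modes gives a 31.3 kcal/mol barrier in free energy (low modes after Grimme, 1 atm) above the separated molecules at ωB97M-V/def2-TZVP//B3LYP-D3(BJ)/def2-SVP in the gas phase. A new standard state gives a 28.3 kcal/mol barrier in free energy (harmonic, 1 M) above the separated molecules at ωB97M-V/def2-TZVP//B3LYP-D3(BJ)/def2-SVP in the gas phase. Both changes at once give a 29.4 kcal/mol barrier in free energy (low modes after Grimme, 1 M) above the separated molecules at ωB97M-V/def2-TZVP//B3LYP-D3(BJ)/def2-SVP in the gas phase. At the level of the geometries, going from electronic energy to free energy (low modes after Grimme, 1 M) at B3LYP-D3(BJ)/def2-SVP in the gas phase raises the barrier, counted from the separated molecules, by 10.7 kcal/mol.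

Every value so far starts from two molecules apart. The two molecules also meet in a complex, and this minimum at the reactant end of the path offers a second starting point. Counted from there, the saddle point has a 23.3 kcal/mol barrier in electronic energy above the complex of the two partners at ωB97M-V/def2-TZVP//B3LYP-D3(BJ)/def2-SVP in the gas phase. On the top rung of the ladder it has a 23.9 kcal/mol barrier in free energy (low modes after Grimme, 1 M) above the complex of the two partners at ωB97M-V/def2-TZVP//B3LYP-D3(BJ)/def2-SVP in the gas phase. How far apart do the two starting points lie in the calculation that supplied the geometries? Counted from the complex of the two partners the barrier in electronic energy at B3LYP-D3(BJ)/def2-SVP in the gas phase is 7.9 kcal/mol higher than counted from the separated molecules. One caution: in a basis of this size each partner borrows the other's basis functions once the two are close, which lowers the complex and the transition state by a few kcal/mol against the separated molecules (basis-set superposition).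

Where does the step lead? The step has a reaction energy of -77.2 kcal/mol in electronic energy between the minima at the two ends of the path at ωB97M-V/def2-TZVP//B3LYP-D3(BJ)/def2-SVP in the gas phase. The same step shows a reaction energy of -61.6 kcal/mol in electronic energy between the minima at the two ends of the path at B3LYP-D3(BJ)/def2-SVP in the gas phase.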